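`CC(=O)N(C)[C:2]1=[CH:3][C@@H:8](C)[S:1](=O)(=O)[CH2:9]1>>CC(=O)N(C)[C:2](/[CH:3]=[CH:8]/C)=[CH2:9].O=[S:1]=O`

`CC(=O)OC[C:2]1=[CH:3][C@H:8](C)[S:1](=O)(=O)[CH2:9]1>>CC(=O)OC[C:2](/[CH:3]=[CH:8]/C)=[CH2:9].O=[S:1]=O`

Taken from left to right as drawn, each of the two reactions is a cheletropic loss of sulfur dioxide from a 3-sulfolene to a diene.

The group on C2 is the one change from member to member: the acetyl(methyl)amino member has the acetyl(methyl)amino group there, its nitrogen bonded straight to C2, and the acetoxymethyl member has the acetoxymethyl group, bonded to C2 through its methylene carbon, with the ester oxygen one atom out. Left-hand side of each reaction: one molecule, a five-membered ring of S1, C8, C3, C2 and C9, with two oxygens on S1, a methyl group on C8 and a double bond between C2 and C3. Right-hand side: two separate molecules, an open-chain diene carrying the group and sulfur dioxide, which holds S1 and its two oxygens. For both members, C8-S1 and C9-S1 break, and the ring is gone. C3-C2 drops to a single bond. C8-C3 rises to a double bond, and so does C2-C9, with C9 as a methylene end. On each side the changed group sits on C2, an atom of both C3-C2 and C2-C9. C2 itself holds no bond to S1; it is next to C9, an end of C9-S1, and two bonds from C8, an end of C8-S1.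

A difference of 1.0 kcal/mol or less is too close to call; above that, the lower reaction energy is the more negative or less positive one; what is compared throughout is the electronic reaction energy in the gas phase; reactants and products keep the structures optimised at B3LYP-D3(BJ)/def2-SVP, at whichever level their energy is computed; one definition serves both members: right-hand side less left-hand side, taken between the separate, relaxed molecules of the two sides.

The reaction energies at B3LYP-D3(BJ)/def2-SVP are 8.0 kcal/mol (the acetyl(methyl)amino member) and 8.8 kcal/mol (the acetoxymethyl member); the two differ by 0.8 kcal/mol: too close to call.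

For the reaction energy at B3LYP-D3(BJ)/def2-TZVP the calculation returns 11.9 kcal/mol for the acetyl(methyl)amino member and 13.1 kcal/mol for the acetoxymethyl member: the acetyl(methyl)amino member is lower in reaction energy by 1.2 kcal/mol.

On paper, the acetoxymethyl member's reaction forwards and the acetyl(methyl)amino member's backwards add up to an exchange, whose energy is the acetoxymethyl member's reaction energy less the acetyl(methyl)amino member's.

Putting B3LYP-D3(BJ)/def2-TZVP in place of B3LYP-D3(BJ)/def2-SVP shifts the acetyl(methyl)amino member's reaction energy by +3.9 kcal/mol and the acetoxymethyl member's by +4.3 kcal/mol; with its sign, the difference is +0.8 kcal/mol before and +1.2 kcal/mol after the change, 0.4 kcal/mol apart.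

The count for this class covers 438 pairs built from 294 reactions: by size, reaction energies shift by 4.2 kcal/mol in the median and differences change by 0.6 kcal/mol; eight in ten differences change by no more than 1.3 kcal/mol; 330 pairs can be ranked at B3LYP-D3(BJ)/def2-SVP, and at B3LYP-D3(BJ)/def2-TZVP the ranking is unchanged in 299, reversed in none and lost, as too close, in 31; this pair is one of the pairs counted for the class.

On a further pair from this class, no correction is applied: the difference at B3LYP-D3(BJ)/def2-SVP is taken over at B3LYP-D3(BJ)/def2-TZVP, and eight times out of ten that misses by 1.3 kcal/mol or less; the ranking is kept in 299 of 330 ranked pairs; a difference changes by 0.6 kcal/mol in the median, a reaction energy on its own shifts by 4.2 kcal/mol: at least twice as much; agreement between the two settings is counted; the accuracy of either level is a separate matter.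

In this pair the difference changes by 0.4 kcal/mol, within the rule's 1.3 kcal/mol; no ranking can be given at B3LYP-D3(BJ)/def2-SVP; at B3LYP-D3(BJ)/def2-TZVP the acetyl(methyl)amino member is the lower.

How often such an estimate holds was counted on some computed cases of the class; for further cases it may hold less often.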